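`[Au+:6]<-1(<-[C:3]2N(C)C(C)=C(N2C)C)<-[CH:2]#[C:4]1CN[C:5](CC1=CCc2ccc(cc12)F)=[O:1]`

Next to the gold atom Au6 sit carbon C3, which belongs to a ring with nitrogens and methyl groups, and the alkyne carbons C2 and C4. Here is the step: `[Au+:6]<-1(<-[C:3]2N(C)C(C)=C(N2C)C)<-[CH:2]#[C:4]1CN[C:5](CC1=CCc2ccc(cc12)F)=[O:1]>>[Au:6](/[CH:2]=[C:4]1\C[NH+]=[C:5](CC2c3c(ccc(F)c3)CC=2)[O:1]1)<-[C:3]1N(C)C(=C(C)N1C)C`

The ligands of Au6 at the start include a tetramethyl imidazolylidene carbene. Arrows mark atoms through which ligands lend electrons to the metal, and arrows from neighbouring carbons stand together for one side-on hold. The system bears a single positive charge in all, with no counterion. Behind both geometries and energies stands OrbMol v2, a neural network potential.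

Now follow the chain away from the metal. C2 carries a hydrogen, and C4 carries a methylene group that leads to the amide nitrogen. That nitrogen holds a hydrogen and sits on the carbonyl carbon C5, which carries the oxygen O1. From C5 a second methylene group runs to an indene, whose benzene ring carries a fluorine. The indene stays a spectator in the drawing, at the far end of the chain.

The step is the closure of a five-membered ring by an amide oxygen on a gold-bound alkyne. In the drawing C4-O1 forms, and Au6-C4 breaks. In the drawn product, the new ring holds O1, C4, the methylene group, the nitrogen and C5. The nitrogen keeps its hydrogen, wears a plus sign and has a double bond to C5, while O1-C5 drops from a double to a single bond. Gold sits on C2, and C2 has a double bond to C4.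

The drawing leaves several questions open. How far apart are C4 and O1 at the top of the barrier? How far has gold moved from C4 by then, and how far by the end? Does Au6-C2 tighten as gold settles on that carbon? How much does C2-C4 stretch on its way from alkyne to alkene? How much does O1-C5 stretch as the oxygen takes on its new partner? What angle does C3-Au6-C2 take? How tall is the barrier, and where does the final form lie against the start?

At the top of the barrier C4-O1 is 2.06 Å, in the final form 1.47 Å. Au6-C4 is 2.28 Å in the starting form, 2.75 Å at the top of the barrier and 3.00 Å in the final form. Au6-C2 goes from 2.20 Å through 2.10 Å at the top of the barrier to 2.05 Å. C2-C4 goes from 1.22 Å in the starting form to 1.25 Å at the top of the barrier and to 1.31 Å in the final form. O1-C5 is 1.23 Å at the top of the barrier, against 1.21 Å in the starting form and 1.28 Å in the final form. The angle C3-Au6-C2 goes from 176° at the top of the barrier to 179° in the final form.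

Now for the energies. OrbMol v2 was fitted to ωB97M-V/def2-TZVPD, and a small network taught at this level on similar steps corrected its electronic energies. The electronic energies hold no zero-point energy. Gas-phase electronic energy is meant, counted from the first minimum. The path runs over a saddle point 9.2 kcal/mol above the start. The barrier rests on one initial conformer. Counted from the start, the final form is 5.6 kcal/mol lower. The final form then faces a barrier of 14.8 kcal/mol for the way back. The earlier and later steps of the cycle were not calculated.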